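`Fc1ccccc1[C:5]#[N+:1][S-:3].C[C:8]#[C:9]Br>>C[c:8]1[c:5](-c2ccccc2F)[n:1][s:3][c:9]1Br`

`Fc1ccccc1[C:5]#[N+:1][S-:3].C[C:8]#[C:9]C(F)(F)F>>C[c:8]1[c:5](-c2ccccc2F)[n:1][s:3][c:9]1C(F)(F)F`

One class holds both reactions shown: taken from left to right as drawn, either one is a 1,3-dipolar cycloaddition of a nitrile sulfide to an alkyne.

The bromo member and the trifluoromethyl member have one molecule of the left-hand side in common: the nitrile sulfide `Fc1ccccc1[C:5]#[N+:1][S-:3]`, in which C5 carries a fluorine-bearing benzene ring and is triply bonded to N1, with N1 bonded to S3, a formal positive charge on N1 and a formal negative charge on S3. The other molecule on the left-hand side is an alkyne with a methyl group on C8: `C[C:8]#[C:9]Br` in the bromo member, `C[C:8]#[C:9]C(F)(F)F` in the trifluoromethyl member. On the right-hand side of each stands a single molecule, an isothiazole: `C[c:8]1[c:5](-c2ccccc2F)[n:1][s:3][c:9]1Br` in the bromo member, `C[c:8]1[c:5](-c2ccccc2F)[n:1][s:3][c:9]1C(F)(F)F` in the trifluoromethyl member. Its five-membered ring holds one nitrogen, one sulfur and three carbons. The right-hand side has two bonds that the left-hand side lacks: C5-C8, between the nitrile carbon and the methyl-bearing alkyne carbon, and S3-C9, between the sulfur and the other alkyne carbon. Gone are the triple bonds as drawn in C5-N1 and C8-C9; each pair of atoms remains bonded within the ring. The formal charges on N1 and S3 are gone as well. The one group that is changed is a bromo group in the one member and a trifluoromethyl group in the other. On each side it stands directly on C9, an atom whose bonds change: on the left-hand side C9 is an alkyne carbon, on the right-hand side a ring carbon bearing the new bond to S3.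

Two reaction energies within 1.0 kcal/mol of each other are too close to call; otherwise the more negative one is named as the lower; at neither level is a structure relaxed again: reactants and products stand as optimised at B3LYP-D3(BJ)/def2-SVP; one definition serves both members: right-hand side less left-hand side, taken between the separate, relaxed molecules of the two sides; the reaction energies compared are electronic ones, for the gas phase.

Taken at B3LYP/def2-SVP, the reaction energy is -70.7 kcal/mol in the bromo member's case and -68.9 kcal/mol in the trifluoromethyl member's: a difference of 1.8 kcal/mol, and the bromo member lies lower.

At B3LYP-D3(BJ)/def2-SVP the reaction energy of the bromo member is -80.7 kcal/mol and that of the trifluoromethyl member -78.9 kcal/mol; the bromo member's reaction energy is the lower of the two, by 1.8 kcal/mol.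

On paper, the trifluoromethyl member's reaction forwards and the bromo member's backwards add up to an exchange, whose energy is the trifluoromethyl member's reaction energy less the bromo member's.

The step from B3LYP/def2-SVP to B3LYP-D3(BJ)/def2-SVP changes the reaction energy of the bromo member by -10.0 kcal/mol and that of the trifluoromethyl member by -10.0 kcal/mol; the difference is +1.8 kcal/mol both times: unchanged to the tenth.

For this class the count runs over 363 pairs, which draw on 281 reactions: the median sizes are 8.2 kcal/mol for the shift of a reaction energy and 0.3 kcal/mol for the change of a difference; in eight pairs out of ten the change stays at 0.9 kcal/mol or less; of 216 pairs with a lower member at B3LYP/def2-SVP, that member is still the lower at B3LYP-D3(BJ)/def2-SVP in 176, the other one in none, and the call is too close in 40; this pair was itself counted.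

For a pair of the class that was not counted, no correction is applied: the difference at B3LYP/def2-SVP is taken over at B3LYP-D3(BJ)/def2-SVP, and eight times out of ten that misses by 0.9 kcal/mol or less; the ranking is kept in 176 of 216 ranked pairs; for a single reaction energy the median shift is 8.2 kcal/mol, two times the difference's 0.3 kcal/mol or more; the 0.9 kcal/mol reflects how the differences scatter, not how accurate either level is.

In this pair the difference is the same to the tenth at both settings, within the rule's 0.9 kcal/mol; and the bromo member keeps the lower reaction energy from B3LYP/def2-SVP to B3LYP-D3(BJ)/def2-SVP.

How often such an estimate holds was counted on some computed cases of the class; for further cases it may hold less often.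

The reaction energies are better taken from ωB97M-V/def2-TZVP, which on the same geometries gives -88.7 kcal/mol for the bromo member and -86.9 kcal/mol for the trifluoromethyl member.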